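What changes in this step, bond by bond, and what margin should I keep on its barrier for a further step?

Start with what the drawing gives you: `C[C:5](=O)[O:2]/[CH:7]=[N:3]/c1ccc(C#N)cc1>>C[C:5](=O)[N:3](c1ccc(C#N)cc1)[CH:7]=[O:2]`. The step drawn here, read from left to right, is a Mumm rearrangement.

Look at the reacting atoms in the reactant. C5 is the carbonyl carbon of an acetyl group: it bears a methyl group and a doubly bonded oxygen, and its remaining bond runs to O2. O2 is the single-bonded link between C5 and C7. C7 carries one hydrogen and a double bond to N3, and N3 bears a benzene ring with a cyano group para to the nitrogen. The reactant is an isoimide. The product is an imide: N3 holds three carbon partners, namely C5 of the acetyl group, C7 and a carbon of the benzene ring. Now the bonds. The N3-C5 bond forms and the O2-C5 bond breaks, so C5 passes from O2 to N3. The C7-O2 bond rises to a double bond, and the C7-N3 bond drops to a single bond. C7 ends as a formyl carbon, with O2 as its carbonyl oxygen.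

One level serves throughout, B3LYP-D3(BJ)/def2-SVP, and the energies are electronic; nothing was optimised in a solvent model: the gas-phase geometries are kept, and the energy in such a model is computed on them as they are; as its zero a barrier has the reactant at its lowest located minimum. In a conductor-like polarizable continuum model of acetonitrile this step's barrier is 18.1 kcal/mol; in the SMD (solvation model based on density) continuum model of acetonitrile it is 17.3 kcal/mol: the change of model shifts the barrier by -0.8 kcal/mol. In the class as counted, 155 steps, this change of model moves the barrier by -0.5 kcal/mol in the median; -0.8 kcal/mol to -0.3 kcal/mol covers eight of ten steps; this step belongs to those counted and lies at the lower edge of that span. If a further step of this class is in question, take 0.5 kcal/mol off its barrier in the conductor-like model of acetonitrile to estimate the one in the SMD model of acetonitrile; the margin on that is 0.3 kcal/mol (so far does the span reach from its median); the margin speaks of the shift alone and leaves open whether either model is right; more than half of the median shift is margin here (0.3 kcal/mol of 0.5 kcal/mol): the direction carries to a further step, the size much less so. On the present step 18.1 kcal/mol less 0.5 kcal/mol comes out at 17.6 kcal/mol; the calculation in the SMD model of acetonitrile gives 17.3 kcal/mol; the two lie 0.3 kcal/mol apart, inside the margin; had nothing been taken off, 0.8 kcal/mol would lie between the two.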